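Note to self, groups on the reacting atoms in `C[N+:9]([C-:8](c1ccc([N+](=O)[O-])cc1)[CH:7]=[CH2:4])=[CH2:6]>>C[N:9]1[C:8](c2ccc([N+](=O)[O-])cc2)=[CH:7][CH2:4][CH2:6]1`: a methyl group on N9, a para-nitrophenyl group on C8, and nothing but hydrogens on C7, C4 and C6. As drawn, from left to right, this step is a 1,5-electrocyclisation of a C-vinyl azomethine ylide. The reactant is an open chain of five heavy atoms running C6, N9, C8, C7, C4, with a methylene end at C6 and another at C4. N9 holds a formal positive charge and is double-bonded to C6. C8 holds a formal negative charge and is singly bonded to N9 and to C7. C7 carries one hydrogen and is double-bonded to C4. None of the bonds of the nitro group changes. The two methylene ends are the atoms that have to meet: C6-C4 forms, the one new bond between atoms that start unbonded, and nothing breaks as drawn. The other three changes run along the chain. N9-C6 drops to a single bond, C7-C4 drops to a single bond, and C8-C7 rises to a double bond. The product is a five-membered ring of N9, C8, C7, C4 and C6, with no formal charge left on N9 or C8. N9 now bears its methyl group and two ring bonds; C8 bears the nitrophenyl group and the ring double bond to C7; C7 bears one hydrogen; C4 and C6 are ring methylene groups joined by the new bond. Electronic energies in the gas phase, barriers from the reactant at its lowest located minimum; both levels on geometries from B3LYP-D3(BJ)/def2-SVP. 11.9 kcal/mol at M06-2X/def2-TZVP, 9.6 kcal/mol at ωB97M-V/def2-TZVP: this step's barrier moves by -2.3 kcal/mol between the two. That move has a median of -1.7 kcal/mol in its class (49 steps computed alike) and runs from -2.4 kcal/mol to -1.4 kcal/mol in eight of ten: this step lies inside that span. The barrier at M06-2X/def2-TZVP with the class's median added came within 0.7 kcal/mol of the barrier at ωB97M-V/def2-TZVP in eight of ten or more of these steps: allow for as much on a next step of the class. This step's own sum, 10.2 kcal/mol, misses its barrier at ωB97M-V/def2-TZVP by 0.6 kcal/mol: within the allowance; with nothing added the two barriers lie 2.3 kcal/mol apart; this step is one of the 49 steps counted.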